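`[Pd+:1](<-[P:2](C(C)(C)C)(C(C)(C)C)C(C)(C)C)(<-[OH:4][B-:6](O)([c:5]1ccc(cc1)F)O)[c:3]1c2cc(-c3nc(C)c(C(=O)O)s3)ccc2n(CC(C)C)c1C`

A: Start with the neighbours of the metal: the phosphorus atom P2, the indole carbon C3 and the hydroxyl oxygen O4. Here is the step. `[Pd+:1](<-[P:2](C(C)(C)C)(C(C)(C)C)C(C)(C)C)(<-[OH:4][B-:6](O)([c:5]1ccc(cc1)F)O)[c:3]1c2cc(-c3nc(C)c(C(=O)O)s3)ccc2n(CC(C)C)c1C>>[Pd:1](<-[P:2](C(C)(C)C)(C(C)(C)C)C(C)(C)C)(<-[OH:4][B:6](O)O)([c:5]1ccc(F)cc1)[c:3]1c(C)n(c2ccc(-c3nc(C)c(s3)C(=O)O)cc12)CC(C)C`

B: Pd1 carries tri-tert-butylphosphine through P2. C3 belongs to an indole that carries a methyl group beside it, an isobutyl group on nitrogen and, on the benzene ring, a methylthiazole bearing a carboxylic acid. O4 links Pd1 to B6, and B6 also holds further hydroxyl groups and the fluorophenyl ring through C5.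

A: What kind of step is this?

B: The change drawn is a transmetalation from a bound boronate.

A: Which bonds change?

B: Pd1-C5 forms and C5-B6 breaks. C5 already touches Pd1 at the start, though the drawing shows no bond between the two.

A: Where do the figures come from?

B: OrbMol v2 (a neural network potential) yielded both energies and geometries.

A: Give me the blind forecast first, the one made from the drawing alone.

B: The forecaster took Pd1 for a cationic centre held to an anionic borate through the bridging hydroxyl O4. It judged that C5 already leaned into the vacant site opposite P2, that much of the organising cost had been paid, and that the step was mainly a slide of C5 from boron to palladium. It expected a modest barrier, as the ring of Pd1, O4, B6 and C5 stood preorganised and the fluoroaryl group was only mildly deactivated, though the strong pull of the phosphine opposite was thought to keep the forming bond long and lift the barrier slightly. At the saddle point it pictured the aryl ring tilting until Pd1 bonded to the pi face of the ipso carbon, with the distance from Pd1 to C5 already not far above its final value. It saw C5-B6 stretching and boron beginning to flatten. It called the step downhill, in the mistaken belief that a strong palladium-aryl bond replaced a weaker boron-aryl bond (the boron-aryl bond is normally the stronger), and because the ion-pair-like charge separation was neutralised. It held the gain in check, however, as the released boric acid was a poor donor opposite C3 and O4 held on weakly.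

A: Now the calculation. What did the energies say?

B: Energies are gas-phase electronic energy, measured from the first minimum. The step faces a barrier of 9.0 kcal/mol. The barrier is that of a single starting conformer. On the barrier the forecaster offered 10.0 kcal/mol, which is 1.0 kcal/mol too high.

A: And the end of the step?

B: The second minimum sits 4.1 kcal/mol below the first. From there the path carries a return barrier of 13.1 kcal/mol. The guess for the end minus the start, -14.0 kcal/mol, ended up 9.9 kcal/mol too low.

A: What about the bonds that change?

B: In the starting form Pd1-C5 is 2.37 Å, at the top of the barrier 2.14 Å, in the final form 2.02 Å. The guess for the forming bond at the transition state, 2.22 Å, turned out 0.08 Å too long. In the starting form C5-B6 is 1.65 Å, at the top of the barrier 1.98 Å. On the breaking bond at the transition state the forecaster offered 1.85 Å, which is 0.13 Å too short.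

A: How does the metal arrange its neighbours?

B: At the top of the barrier C5 stands opposite P2, and O4 opposite C3. The angle P2-Pd1-C5 is 179° at the top of the barrier and 177° in the final form. In the starting form the angle C5-Pd1-O4 is 68°, at the top of the barrier 78°, in the final form 83°. Pd1-C3 comes to 1.97 Å at the top of the barrier, against 1.97 Å in the starting form and 1.98 Å in the final form.

A: And boron?

B: B6-O4 goes from 1.54 Å in the starting form to 1.47 Å at the top of the barrier and to 1.40 Å in the final form. In the starting form the sum of the three oxygen-boron-oxygen angles at B6 is 329°, at the top of the barrier 342°, in the final form 360°.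

A: What stands behind these energies?

B: The potential imitates ωB97M-V/def2-TZVPD.

A: What about the steps around this one?

B: The earlier and later steps of the cycle were not computed.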